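Which bonds are new and which are altered in the step `c1ccc([N+:3](=[NH:2])[NH-:1])cc1.[CH2:8]=[CH2:4]>>c1ccc([N:3]2[NH:2][CH2:8][CH2:4][NH:1]2)cc1`, and what stands at each of its reacting atoms? A phenyl ring stands on N3, the middle atom of a chain of three nitrogens, and the outer nitrogens, N1 and N2, each carry one hydrogen. The step drawn here, read from left to right, is a 1,3-dipolar cycloaddition of an azimine to an alkene. On the left side stand two molecules. In the azimine, N3 bears a formal positive charge and N1 a formal negative charge; N3 is joined to N2 by a double bond and to N1 by a single bond. Its partner is ethene, whose atoms C8 and C4 are two methylene ends joined by a double bond, with only hydrogen on them. On the right side stands one molecule with no formal charge on any atom: a saturated ring of five atoms, running N3, N2, C8, C4, N1 and back to N3. Two bonds form: N2-C8 is one new bond and N1-C4 is the other. C8-C4 drops to a single bond, and N2-N3 drops to a single bond. Each of N1 and N2 ends with three single bonds, to N3, to a ring carbon and to its hydrogen.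

All energies are electronic energies in the gas phase; the two levels differ in how the energy is computed, not in the structures: the geometries are those of B3LYP-D3(BJ)/def2-SVP; by reaction energy is meant the difference between the separate, relaxed molecules of the two sides. At B3LYP/def2-SVP this step's reaction energy is -33.4 kcal/mol; at B3LYP-D3(BJ)/def2-SVP it is -38.8 kcal/mol; that is a shift of -5.4 kcal/mol. Over 232 counted steps of this class, the same change of level shifts the reaction energy by -9.4 kcal/mol in the median, by -10.9 kcal/mol to -7.8 kcal/mol in eight of ten; this step is among those counted and lies over that span. With a further step of this class in hand, take 9.4 kcal/mol off the value at B3LYP/def2-SVP, and the result estimates that step's reaction energy at B3LYP-D3(BJ)/def2-SVP; 1.6 kcal/mol is the margin (how far that span reaches from its median); such a margin covers the move from one level to the other and says nothing of the error left at the second. Applied to this step, the rule turns -33.4 kcal/mol into -42.8 kcal/mol (less 9.4 kcal/mol); the value computed at B3LYP-D3(BJ)/def2-SVP is -38.8 kcal/mol, a gap of 4.0 kcal/mol, outside the margin.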